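I start with what is drawn. The reactant is `COC[C:8]([S:4][CH2:2][CH:1]=[CH2:3])=[CH2:6]`. Sulfur S4 sits between two carbon pieces. On one side it holds C2, a methylene, which goes on to C1 and the terminal C3. On the other side it holds C8, which carries a double bond to the methylene C6 and also bears the methoxymethyl group. The product is `COC[C:8](=[S:4])[CH2:6][CH2:3][CH:1]=[CH2:2]`.

Now the bonds. C6-C3 forms. S4-C2 breaks. C8-S4 rises to a double bond. C6-C8 drops to a single bond. C2-C1 rises to a double bond. C1-C3 drops to a single bond. The reacting atoms are S4, C2, C1, C3, C6 and C8. At the transition state they form a ring of six atoms, in a chair shape. The methoxymethyl group stays as drawn on C8.

What would one expect from the structures alone? The forecaster pictured a sigmatropic shift and expected one pass over one transition state, with no intermediate. The forecaster reasoned that the bond from sulfur to the allylic carbon should be long and weak. It reasoned that this bond would therefore stretch readily, so that the breaking would run ahead of the making of the carbon-carbon bond. The forecaster thought the thiocarbonyl product would bring only a limited release of energy, so the transition state should sit in the middle of the path. The forecaster judged that the weak bond should keep the cost of reorganisation down, and it guessed a barrier suited to such a shift.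

Now I walk the path. I need conventions before any number. For energies, barriers are counted from the minimum at the reactant end of the path; unless something else is named they are given in electronic energy, in the gas phase, at B3LYP-D3(BJ)/def2-SVP. For the bonds, the bond orders are of Wiberg's kind, in the IAO basis and the charges are IAO charges.

I look at the two ends of the six-atom chain, and at sulfur and its methylene, near the start of the stretch. In the calculation, 1% into the stretch of the path in which the bonds change, the electronic energy at B3LYP-D3(BJ)/def2-SVP in the gas phase stands at 4.7 kcal/mol above the minimum at the reactant end of the path; C6-C3 is 2.73 Å long (bond order 0.05), S4-C2 is 1.92 Å long (0.89).

Next question: where is the top? The computed path places it plainly: the transition state lies at 46% of the stretch of the path in which the bonds change. On the position: the blind forecast that the transition state would be central holds: judged by how far the bond changes have come, the transition state is central.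

How high is it? The climb comes out as a barrier of 17.8 kcal/mol in electronic energy above the minimum at the reactant end of the path at B3LYP-D3(BJ)/def2-SVP in the gas phase. A single-point energy on the same geometry yields a barrier of 24.5 kcal/mol in electronic energy above the minimum at the reactant end of the path at ωB97M-V/def2-TZVP//B3LYP-D3(BJ)/def2-SVP in the gas phase. As for the height, the blind forecast of 25.0 kcal/mol for the barrier in electronic energy above the minimum at the reactant end of the path at B3LYP-D3(BJ)/def2-SVP in the gas phase lies 7.2 kcal/mol over the calculated value.

Which of the two sigma bonds moves when? S4-C2 is half changed at 44% of the stretch of the path in which the bonds change, and C6-C3 is half changed at 49% of that stretch. Regarding the sequence, the blind forecast that S4-C2 would change before C6-C3 along the path stays open: the calculation does not settle it.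

How many stages does the path have? The forecast that the path would run in one stage holds: the path runs in one stage.

I finish at the product end and look at the same two atom pairs again. There, 98% into the stretch of the path in which the bonds change, the electronic energy at B3LYP-D3(BJ)/def2-SVP in the gas phase stands at 0.6 kcal/mol above the minimum at the reactant end of the path; C6-C3 is 1.59 Å long (bond order 0.92), S4-C2 is 2.90 Å long (0.06).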